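A: Take the first reactant, `N#[C:6][NH:8][C:1](=O)[OH:2]`. N8 is bonded to the cyano carbon C6 and to the carboxyl carbon C1, and C1 bears the hydroxyl oxygen O2. The step drawn is `N#[C:6][NH:8][C:1](=O)[OH:2]>>O=[C:1]=[NH:8].N#[C:6][OH:2]`.
B: Then O2-C6 forms, N8-C6 breaks and C1-O2 breaks. The reacting atoms C1, O2, C6 and N8 make a ring of four atoms at the saddle point.
A: Yes. The second reactant is `C[N:8]([C:6]#N)[C:1](=O)[OH:2]`, and its step is `C[N:8]([C:6]#N)[C:1](=O)[OH:2]>>C[N:8]=[C:1]=O.N#[C:6][OH:2]`. The one change is the group on N8: hydrogen in one member, methyl in the other.
B: N8 is itself an atom that loses a bond. What would one expect from the structures alone?
A: A forecaster who saw no numbers reasoned that the methyl group would donate electron density to N8 and would stabilise the growing double-bond character toward C1. It reasoned that the methyl group should also stabilise the isocyanate product, and that the saddle point would feel part of that. It thought that the methyl group would lie uncomfortably near the carbonyl oxygen in the reactant, and that this contact would be eased at the saddle point. The forecaster expected only a small penalty from the extra group at the four-membered ring.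
B: Before any energy, the convention.
A: For everything below, unless something else is named, an energy here is an electronic energy at B3LYP-D3/TZVP in the gas phase, and a barrier is counted from the reactant as the data set optimised it on its own. The energies are the RGD1 data set's own, at B3LYP-D3/TZVP; the set assigned each saddle point to its reaction with a trained classifier and reports no path followed from any of them at a DFT level; bond orders and charges are ours, at B3LYP-D3(BJ)/def2-SVP on the data set's geometries.
B: How do the two barriers stand?
A: The calculation gives the difference directly: the barrier in electronic energy at B3LYP-D3/TZVP in the gas phase (above the reactant as the data set optimised it on its own) of the methyl member lies 4.6 kcal/mol below that of the hydrogen member.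
B: Now the two saddle points. What do bond order and charge mean here?
A: In what comes next, the charges are IAO charges and the bond orders are of Wiberg's kind, in the IAO basis, at B3LYP-D3(BJ)/def2-SVP on the data set's geometries.
B: The group stands on N8. The bond I ask about next is N8-C6, set beside C1-O2.
A: On these two breaking bonds, at the transition state of the hydrogen member, C1-O2 is further along than N8-C6. Likewise, at the transition state of the methyl member, N8-C6 is less advanced than C1-O2.
B: And the position of the saddle point between the two sides?
A: By the calculation, the transition state is central in both members.
B: What charge sits on the substituted nitrogen?
A: The calculation finds that the charge on N8 at the transition state of the methyl member, -0.16 e, is more positive than that at the transition state of the hydrogen member, -0.32 e.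
B: And the other reacting atoms?
A: According to the calculation, the two members are about the same in the mean share of their change in bond order that the three forming and breaking bonds have made, the charge on C6, the charge on C1, the charge on O2 and the synchronicity, all at the transition state.
B: What of the energy of the product side?
A: The calculation finds that the reaction energy in electronic energy at B3LYP-D3/TZVP in the gas phase (between the molecules of the two sides, each as the data set optimised it on its own) for the hydrogen member, 24.2 kcal/mol, is lower than that for the methyl member, 26.6 kcal/mol.
B: Back to the forecast, then. Which member, and what gap?
A: On the member: the blind forecast that the methyl member would have the lower barrier holds: the barrier in electronic energy at B3LYP-D3/TZVP in the gas phase (above the reactant as the data set optimised it on its own) for the methyl member, 68.3 kcal/mol, is lower than that for the hydrogen member, 72.9 kcal/mol.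
B: And the gap?
A: On its size: the blind forecast of 2.0 kcal/mol for the gap by which the methyl member would lie below the other, both barriers taken in electronic energy at B3LYP-D3/TZVP in the gas phase (above the reactant as the data set optimised it on its own), came out 2.6 kcal/mol too small.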